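Faced with `C[C@@H](C[S@+:5](c1cccc(/N=C/c2c([O-])ccc3ccccc23)c1)[O-:4])c1ccccc1.c1cc(ccc1[CH2:2][Br:3])F>>C[C@@H](C[S@+:5](c1cccc(/N=C/c2c([O-])ccc3ccccc23)c1)[O:4][CH2:2]c1ccc(F)cc1)c1ccccc1.[Br-:3]`, the forecaster judged O4 a weak, hard nucleophile. The change drawn is an SN2 attack on an alkyl halide by an anion. As drawn, the bond O4-C2 forms and the bond C2-Br3 breaks. The forecaster reasoned that the charge on O4 would be tied up in its polar bond to S5. It expected the separation of charge to be costly. The forecaster argued that the remote anion on the naphthyl arm should stabilize the positive centre developing at S5. It expected only partial help, because that anion should be delocalized and should repel the departing bromide. The forecaster thought the benzylic position should favour the displacement, since the ring should stabilize a loose transition state. The forecaster judged that this balance would fix the height of the barrier.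

Two distances would then depend on the same picture. With so weak a nucleophile, the transition state should be loose, with cationic character on C2. The forecaster reasoned that bromide would need substantial departure to carry the charge, so C2-Br3 should be stretched at the saddle point. The forming bond O4-C2 should remain well longer there than in the product.

What has to be known before any of this can be weighed? Every height named from here on needs one convention: the measure is gas-phase electronic energy, from the complex of the two partners, except where stated. Behind both geometries and energies stands the neural network potential OrbMol v2.

How large is the barrier? The calculation gives a 28.2 kcal/mol barrier. The blind guess of 24.0 kcal/mol for the barrier proved 4.2 kcal/mol too low. The path began from a single starting conformer.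

What shape does the attack on C2 take at the transition state? The computed structure has an angle O4-C2-Br3 of 163° in the transition structure.

How far have the bonds changed there, and in what terms can that be asked? For that question, GFN2-xTB yielded the Wiberg bond orders and the charges. What does S5-O4 show? In the calculation it has an S5-O4 bond order of 1.48 at the saddle. The two drawn bonds come next, and the saddle point has an O4-C2 bond order of 0.44 and a C2-Br3 bond order of 0.35.

What do the lengths say about the forming bond? In the product the calculation places O4-C2 at 1.47 Å at the product end, and the saddle point holds O4-C2 at 1.83 Å in the transition state. The forecast of 2.00 Å for O4-C2 came out 0.17 Å too long.

And how long is the breaking bond? The reactant has C2-Br3 of length 1.97 Å at the reactant end, and the saddle point has C2-Br3 at 2.72 Å in the transition state. The forecast of 2.50 Å for C2-Br3 ended up 0.22 Å too short. The potential was built to copy ωB97M-V in def2-TZVPD.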